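`C[C:2](=[O:6])[N-:7][N+:9]#[C:5]c1cccc(C#N)c1`

Start with the bonds to be made and altered, C5-O6, C2-O6, C5-N9 and N7-C2, in `C[C:2](=[O:6])[N-:7][N+:9]#[C:5]c1cccc(C#N)c1>>C[c:2]1[o:6][c:5](-c2cccc(C#N)c2)[n:9][n:7]1`. The step drawn here, read from left to right, is a ring closure of an N-acyl nitrile imine to a 1,3,4-oxadiazole.

What do you have on the left? One open-chain molecule, `C[C:2](=[O:6])[N-:7][N+:9]#[C:5]c1cccc(C#N)c1`. Read it from the methyl end. The methyl group stands on C2, a carbonyl carbon with a double bond to O6. C2 is also bonded to N7, which carries a formal negative charge. N7 is bonded to N9, which carries a formal positive charge, and N9 has a triple bond to C5. C5 bears a benzene ring, and that ring has a cyano group in the meta position to C5. So the chain runs O6, C2, N7, N9, C5, and O6 and C5 are its two ends.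

Which atoms have to join to close a ring? Those two ends. C5-O6 is the one new bond, and no bond breaks outright. The other three bonds on your list change their order. C2-O6 drops to a single bond. N7-C2 rises to a double bond. C5-N9, a triple bond on the left, is a double bond on the right. And the link between N7 and N9? It is drawn single on both sides.

What is new on the right, in `C[c:2]1[n:7][n:9][c:5](-c2cccc(C#N)c2)[o:6]1`, is a five-membered ring of two carbons, two nitrogens and one oxygen, and it carries no formal charge. C2 still bears the methyl group, and C5 the benzene ring with its cyano group.

B3LYP-D3(BJ)/def2-SVP, gas phase, for energies, geometries and harmonic frequencies alike; in this class one molecule passes through the saddle point, and both barriers count from the reactant at its lowest located minimum. Added here is the change in zero-point energy, the energy that a molecule's vibrations keep even at absolute zero. The barrier goes from 5.7 kcal/mol in electronic energy to 5.4 kcal/mol with zero-point energy: by -0.3 kcal/mol. Four in five of 97 counted reactions of the class show a correction from -0.5 kcal/mol to -0.3 kcal/mol, median -0.4 kcal/mol. For a further reaction of the class: its electronic barrier less 0.4 kcal/mol, margin 0.1 kcal/mol: enough in at least four of five counted reactions. 5.7 kcal/mol less 0.4 kcal/mol leaves 5.3 kcal/mol; computed: 5.4 kcal/mol; the gap, 0.1 kcal/mol, lies inside the margin.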